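Which bonds have to be made and which broken in `Fc1ccc([C:5]#[N+:7][CH2-:8])cc1.C[C@@H](Br)[CH:6]=[O:3]>>C[C@@H](Br)[C@@H:6]1[C:5](c2ccc(F)cc2)=[N:7][CH2:8][O:3]1`, and what becomes of C5-C6, C8-O3 and C6-O3?

As drawn, from left to right, this step is a 1,3-dipolar cycloaddition of a nitrile ylide to a carbonyl group.

Two bonds have to be made, C5-C6 and C8-O3: neither exists on the left, and both stand in the product. No pair of atoms bonded on the left comes apart on the right, but C6-O3 drops to a single bond.

Let us now read the two molecules on the left. The first is the nitrile ylide. Its reacting ends are C5, which bears a para-fluorophenyl group, and C8, a methylene end with a negative formal charge. The nitrogen between them, N7, has a positive formal charge, and a triple bond joins it to C5.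

The second molecule is an aldehyde. C6 is its carbonyl carbon and O3 its carbonyl oxygen, and the carbon next to C6 is a stereocentre bearing bromine.

The new bond C5-C6 joins the aryl-bearing end of the ylide to the carbonyl carbon, and the new bond C8-O3 joins the methylene end to the carbonyl oxygen.

On the right stands one neutral molecule built on a five-membered ring. The ylide brings three ring atoms and the aldehyde brings two. The triple bond at N7 has become a double bond to C5, and both formal charges are gone. C6 is a new stereocentre, drawn with one defined configuration.

The two reaction energies told here are taken between the separate, relaxed molecules of the two sides, as the product side's energy less the reactant side's; a single level serves throughout, B3LYP-D3(BJ)/def2-SVP in the gas phase, for geometries and harmonic frequencies too; in this class two molecules become one.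

For this step the calculation gives a reaction energy of -57.0 kcal/mol in electronic energy and of -51.3 kcal/mol with zero-point energy: its correction is +5.7 kcal/mol.

Zero-point energy is what vibrations hold even at absolute zero; two molecules end as one, so free motion has turned into further vibrations, and the product side holds more zero-point energy.

Whatever the class, over 22,029 computed steps in which two molecules become one, the largest with 28 non-hydrogen atoms, around a median of +4.5 kcal/mol, four in five of the corrections lie from +3.4 kcal/mol to +5.6 kcal/mol; for a similar step of a class not counted here: add 4.5 kcal/mol to its electronic reaction energy; margin 1.1 kcal/mol. That count is mostly of cycloadditions, though, and a whole class of any kind can lie outside its margin.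

+6.0 kcal/mol is the median correction of 51 counted steps of this one class; four in five of them lie from +5.6 kcal/mol to +6.6 kcal/mol; this step's own correction lies inside that range.

With the class known, add 6.0 kcal/mol to a further step's electronic reaction energy to get the one with zero-point energy, with a margin of 0.6 kcal/mol, as far as that range reaches from the median; the margins told here describe the correction's spread, not the reaction energy's accuracy.

Worked on this step, the rule by the count of molecules gives -52.5 kcal/mol; computed: -51.3 kcal/mol; 1.2 kcal/mol apart, outside the count's margin of 1.1 kcal/mol.

By the class's median, -57.0 kcal/mol plus 6.0 kcal/mol, the estimate for this step is -51.0 kcal/mol: a gap of 0.3 kcal/mol to the computed -51.3 kcal/mol, inside the class's margin of 0.6 kcal/mol; here the class's rule comes nearer.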